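The forecaster had the drawn structures, the bonds that change, the level and the medium, and none of the computed numbers. The starting material is `C=C(OC/C=C/F)N(C)C`, with labels `CN(C)[C:2](=[CH2:8])[O:7][CH2:9]/[CH:5]=[CH:6]/F`. C2 carries the dimethylamino group, the methylene C8 and the oxygen O7. O7 is tied to the methylene C9, and C9 is followed by C5 and by C6, which bears the fluorine. The product is `[CH2:9]=[CH:5][C@H:6](F)[CH2:8][C:2](=[O:7])N(C)C`. On the way there C8-C6 forms and O7-C9 breaks. C2-O7 rises to a double bond, and C8-C2 drops to a single bond. C9-C5 rises to a double bond, and C5-C6 drops to a single bond. At the transition state the reacting atoms make a ring of six atoms, a chair.

The forecaster reasoned that the dimethylamino group on C2 would push electrons toward C8 and would help the allyl-oxygen bond to let go. It therefore expected O7-C9 to be stretched yet still partly intact at the saddle point, and it expected C8-C6 to be long there. The forecaster thought the fluorine on C6 would pull electrons away and should cost something in barrier. It also reasoned that the new amide carbonyl would supply a strong driving force, so the transition state should be early. The forecaster concluded that the barrier should come in somewhat under that of a plain allyl vinyl ether.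

Now to the optimised saddle point, which has a single imaginary frequency of 515i cm-1. For the new carbon-carbon bond the geometry shows C8-C6 at 2.35 Å at the transition state. On this distance, the forecast of 2.30 Å for C8-C6 came out 0.05 Å too short, which counts as a hit. The carbon-oxygen bond starts with O7-C9 at 1.44 Å at the reactant end of the path. At the top of the path the calculation has O7-C9 at 1.85 Å at the transition state. The forecast of 1.98 Å for O7-C9 came out 0.13 Å too long, which counts as a hit.

How far along do the bonds stand? A word on definitions: the bond orders are of Wiberg's kind, in the IAO basis and the charges are IAO charges, at B3LYP-D3(BJ)/def2-SVP. C8-C6 stands at 30% of its change in bond order at the transition state, and O7-C9 stands at 47% of its change in bond order. On average the two forming and breaking bonds stand at 39% of their change in bond order. As for where the saddle point lies on the path, the blind forecast that the transition state would be early holds: the saddle point is early.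

That leaves the energies, and the convention for them is this: unless something else is named, an energy here is an electronic energy with zero-point energy at B3LYP-D3(BJ)/def2-TZVP on geometries from B3LYP-D3(BJ)/def2-SVP in the gas phase, and a barrier is counted from the minimum at the reactant end of the path. Across the whole step the calculation finds a reaction energy in electronic energy with zero-point energy between the minima at the two ends of the path at B3LYP-D3(BJ)/def2-TZVP//B3LYP-D3(BJ)/def2-SVP in the gas phase that comes to -33.2 kcal/mol. The climb to the chair comes out as a 17.3 kcal/mol barrier in electronic energy with zero-point energy above the minimum at the reactant end of the path at B3LYP-D3(BJ)/def2-TZVP//B3LYP-D3(BJ)/def2-SVP in the gas phase. Concerning that height, the blind forecast of 23.5 kcal/mol for the barrier in electronic energy with zero-point energy above the minimum at the reactant end of the path at B3LYP-D3(BJ)/def2-TZVP//B3LYP-D3(BJ)/def2-SVP in the gas phase came out 6.2 kcal/mol too high.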